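`N[CH:10]=[O:2].N/[CH:6]=[CH:8]/[OH:5]`

In step 1 C10-C6 and O2-Ha form and O5-Ha breaks. What this leaves behind can be read off the drawings. The reactants are two molecules, formamide `NC=O` and the enol `N/C=C/O`, an alkene with an amino group on one carbon and a hydroxyl group on the other. With labels they are `N[CH:10]=[O:2]` and `N/[CH:6]=[CH:8]/[OH:5]`. In the amide, C10 is the carbonyl carbon, O2 its oxygen and H10 the hydrogen on C10. In the enol, C6 is the alkene carbon with the amino group and C8 the alkene carbon with the hydroxyl group. O5 is the oxygen of that group and Ha its hydrogen. The new bond C10-C6 joins the two molecules into one. Ha, bonded to O5 in the reactant, is bonded to O2 in the product. The valences of the other atoms are kept by three changes of drawn order: C8-C6 drops to a single bond, C8-O5 rises to a double bond and C10-O2 drops to a single bond. The atoms C10, C6, C8, O5, Ha and O2 take part, and at the saddle point the reacting atoms form a ring of six atoms.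

The product of the first step is `NC(O)C(N)C=O`, with labels `N[CH:10]([OH:2])[CH:6](N)[CH:8]=[O:5]`. Its chain of three carbons reads C10, C6, C8. C10 has four single bonds: to its amino nitrogen, to O2 of a hydroxyl group, to H10 and to C6. C6 holds its amino group and stands between the two other carbons. C8 is an aldehyde carbon, doubly bonded to O5. The enol and the amide carbonyl group are gone. An aldehyde group and a carbon with both a hydroxyl and an amino group have taken their place.

How far has each changing bond come at the saddle point of this step? For the numbers that answer this, the charges are IAO charges and the bond orders are of Wiberg's kind, in the IAO basis, at B3LYP-D3(BJ)/def2-SVP on the data set's geometries. The optimised saddle point has C10-C6 at 2.22 Å and O2-Ha at 1.08 Å and O5-Ha at 1.41 Å at the saddle point of step 1. Expressed as bond orders, the three bonds that form or break come with a C10-C6 bond order of 0.33, an O2-Ha bond order of 0.59 and an O5-Ha bond order of 0.27. The three bonds that change their drawn order appear with a C8-C6 bond order of 1.39, a C8-O5 bond order of 1.42 and a C10-O2 bond order of 1.25.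

An atom keeps its label through the whole chain. Among like atoms of a molecule, which one carries a label on is our convention, no finding.

In step 2 C8-H10 and O5-Ha form and C10-H10 and O2-Ha break. The reactant is the single molecule `N[CH:10]([OH:2])[CH:6](N)[CH:8]=[O:5]`. In it H10 is bonded to C10 and Ha to O2, while C8 and O5 make up the aldehyde group on the other neighbour of C6. In the product the former H10 is bonded to C8 and Ha to O5. The step consists of two hydrogen transfers within one molecule, one from carbon to carbon and one from oxygen to oxygen. The drawn orders change with them: C10-O2 rises to a double bond and C8-O5 drops to a single bond. C6 is a bystander here. The reacting atoms C10, H10, C8, O5, Ha and O2 form a ring of six atoms at the saddle point.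

The product of the second step is `NC(=O)C(N)CO`, with labels `N[C:10](=[O:2])[CH:6](N)[CH2:8][OH:5]`. C10 is the carbonyl carbon of a primary amide, doubly bonded to O2 and without a hydrogen of its own. C8 is a methylene carbon that carries the former H10 and the hydroxyl group made of O5 and Ha. C6 between them holds its amino group. Within the one molecule a carbon with a hydroxyl group has become a carbonyl carbon, and a carbonyl carbon has become a carbon with a hydroxyl group.

How do the two hydrogens stand between their partners at this saddle point? In the calculation the geometry shows C8-H10 at 1.44 Å and O5-Ha at 1.75 Å and C10-H10 at 1.56 Å and O2-Ha at 1.01 Å at the saddle point of step 2. For H10 between the two carbons there is a C8-H10 bond order of 0.46 and a C10-H10 bond order of 0.36. For Ha between the two oxygens there is an O5-Ha bond order of 0.13 and an O2-Ha bond order of 0.72. The two carbon-oxygen bonds come with a C10-O2 bond order of 1.15 and a C8-O5 bond order of 1.48.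

From the first structure to the last, by the labels: C10-C6 and C8-H10 are there at the end and were not at the start; C10-H10 was there at the start and is not at the end; O2-Ha forms and breaks again on the way; O5-Ha breaks and forms again on the way.

How high do the two saddle points lie, and where does this road end?

All energies here are electronic energies, without zero-point or thermal corrections, at B3LYP-D3/TZVP in the gas phase; a barrier counts from the side before its step, each molecule optimised on its own. Bond orders and charges are ours, at B3LYP-D3(BJ)/def2-SVP on the RGD1 data set's geometries; the energies, at B3LYP-D3/TZVP, are the set's own; it tied each saddle point to its reaction by a trained classifier and reports no path followed from any of them at a DFT level. Each step is an entry of its own in the data set; we have joined them: one entry's product is the next entry's reactant, and its energies in the two entries agree within 0.05 kcal/mol. Whether a molecule would take this road, the numbers do not say. Step by step, in kcal/mol from the starting molecules, a minus sign for below: barrier 15.3, saddle point 15.3, product -7.8; barrier 46.1, saddle point 38.3, product -29.7. On the two directions at the joint: from the product of step 1 it is 23.1 kcal/mol back over step 1's saddle point and 46.1 kcal/mol on over step 2's: the way back is the lower one. On the barriers: step 2 has the largest barrier, 46.1 kcal/mol, which is also the largest rise to any later saddle point: judged by electronic energy, it is the slowest step of this chain. On how that saddle point's height comes about: step 2's barrier, 46.1 kcal/mol, is counted from the product of step 1, which lies 7.8 kcal/mol below the starting molecules: so the saddle point of step 2 lies 38.3 kcal/mol above the starting molecules. On the final molecule: this chain ends 29.7 kcal/mol below the starting molecules. On the top of the profile: no point of this chain lies higher than the saddle point of step 2, 38.3 kcal/mol above the starting molecules.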